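`C[C:1]1(C)[C:3](=O)[CH:2]=[C:5]1N`

A: Start with the ring of atoms in which the bonds change: C1, C3, C2 and C5, the four carbons of `C[C:1]1(C)[C:3](=O)[CH:2]=[C:5]1N`. C1 bears the two methyl groups, C3 the carbonyl oxygen, C2 one hydrogen and C5 the amino group.

B: And the product is the open chain `C[C:1](C)=[C:5](N)[CH:2]=[C:3]=O`. Which bonds have to change to get there?

A: C1-C3 breaks, and that opens the ring. C1-C5 rises to a double bond. C5-C2 drops to a single bond. C3-C2 rises to a double bond, so C3 ends up doubly bonded both to C2 and to its oxygen.

B: One bond lost, none formed, three bond orders passed round. What does the saddle point look like?

A: At the saddle point the reacting atoms form a ring of four atoms, the same four carbons.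

B: Where were the geometries found?

A: The saddle point and the minima on both sides of it were optimised at B3LYP-D3(BJ)/def2-SVP. Every other level is a single point on those structures.

B: Then my questions are these. How high is the barrier to opening? How much does that number move when the level changes? And what does the dispersion term do to it?

A: A convention before any energy: what follows is electronic energy at B3LYP-D3(BJ)/def2-SVP in the gas phase wherever nothing else is named, with each barrier counted from the minimum at the reactant end of the path.

B: Good. Give me the shifts before the barriers, and begin with the dispersion term.

A: For this ring opening, at B3LYP-D3(BJ)/def2-SVP, in electronic energy, the D3(BJ) dispersion term moves the barrier, counted from the minimum at the reactant end of the path, by 0.5 kcal/mol, which counts as about the same.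

B: Now keep the structures and change the level.

A: For the same saddle point, going from B3LYP-D3(BJ)/def2-SVP to M06-2X/def2-TZVP//B3LYP-D3(BJ)/def2-SVP, in electronic energy in the gas phase, raises the barrier, counted from the minimum at the reactant end of the path, by 2.6 kcal/mol.

B: And the remaining level?

A: There, going from B3LYP-D3(BJ)/def2-SVP to ωB97M-V/def2-TZVP//B3LYP-D3(BJ)/def2-SVP, in electronic energy in the gas phase, raises the barrier, counted from the minimum at the reactant end of the path, by 3.5 kcal/mol.

B: Now the barriers themselves, in the same order of levels. What does the geometry's own level give?

A: For the loss of C1-C3 the calculation gives a 26.8 kcal/mol barrier in electronic energy above the minimum at the reactant end of the path at B3LYP-D3(BJ)/def2-SVP in the gas phase.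

B: With the dispersion term taken out?

A: Then the calculation gives a 27.2 kcal/mol barrier in electronic energy above the minimum at the reactant end of the path at B3LYP/def2-SVP//B3LYP-D3(BJ)/def2-SVP in the gas phase.

B: Next level.

A: The calculation gives a 29.3 kcal/mol barrier in electronic energy above the minimum at the reactant end of the path at M06-2X/def2-TZVP//B3LYP-D3(BJ)/def2-SVP in the gas phase.

B: And the final one?

A: The calculation gives a 30.2 kcal/mol barrier in electronic energy above the minimum at the reactant end of the path at ωB97M-V/def2-TZVP//B3LYP-D3(BJ)/def2-SVP in the gas phase.

B: The reaction energies are a separate matter. How does the open chain stand against the ring at the geometry's own level?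

A: The calculation gives a reaction energy in electronic energy between the minima at the two ends of the path at B3LYP-D3(BJ)/def2-SVP in the gas phase that comes to 9.7 kcal/mol.

B: Stripped of the dispersion term?

A: The calculation gives a reaction energy in electronic energy between the minima at the two ends of the path at B3LYP/def2-SVP//B3LYP-D3(BJ)/def2-SVP in the gas phase that comes to 9.6 kcal/mol.

B: And the two single-point levels, one at a time?

A: For one of them the calculation gives a reaction energy in electronic energy between the minima at the two ends of the path at M06-2X/def2-TZVP//B3LYP-D3(BJ)/def2-SVP in the gas phase that comes to 8.3 kcal/mol.

B: The other?

A: The calculation gives a reaction energy in electronic energy between the minima at the two ends of the path at ωB97M-V/def2-TZVP//B3LYP-D3(BJ)/def2-SVP in the gas phase that comes to 10.5 kcal/mol.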